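Read the groups on the reacting atoms straight off the drawing: `Clc1cccc(/[CH:9]=[CH:4]/[CH2:7][B:2]2OCCO2)c1>>Clc1cccc([C@@H:9]([CH:4]=[CH2:7])[B:2]2OCCO2)c1`. As drawn, from left to right, this step is a 1,3-borotropic shift of an allylboron compound. The reacting atoms are B2, C7, C4 and C9: a chain of three carbons with boron on one end. C7 is a methylene carbon, with two hydrogens, a bond to C4 and a bond to B2. C4 carries one hydrogen and otherwise just its two carbon neighbours. C9 carries one hydrogen and the aromatic ring, and the double bond between C4 and C9 is drawn trans. That ring has a chlorine meta to the ring carbon joined to C9, so the chlorine stands two ring bonds away from the point of attachment. Boron has three bonds as drawn, one to C7 and two to oxygen.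

The two oxygens belong to an ethylene glycol unit. Boron, those two oxygens and two methylene carbons make a ring of five atoms. None of the bonds of that ring is among those that change, and neither is any bond of the aromatic ring or the bond to chlorine.

Four bonds change. B2-C7 breaks. B2-C9 forms, at the carbon that carries the aromatic ring. C4-C9 drops to a single bond, and C7-C4 rises to a double bond. Each carbon of the chain keeps the hydrogens it has.

New in `[CH2:7]=[CH:4][C@@H:9]([B:2]1OCCO1)c1cccc(Cl)c1` are the bond from boron to the benzylic carbon and a vinyl group: C9 now bears boron, hydrogen, the aromatic ring and C4, four different groups, and it is drawn as a single configuration.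

In this class one molecule passes through the saddle point; level, geometries and harmonic frequencies: B3LYP-D3(BJ)/def2-SVP; an ideal gas, 298.15 K, 1 atm; barriers count from the reactant at its lowest located minimum. The Gibbs free energy of activation is the electronic barrier plus the changes in zero-point energy and thermal enthalpy, plus the entropy term, which is minus the temperature times the change in entropy. The barrier goes from 41.9 kcal/mol in electronic energy to 43.8 kcal/mol in free energy: by +1.9 kcal/mol. By itself the entropy term is +3.6 kcal/mol: on one molecule's way to the saddle point, translation and nearly all rotation stay as they were. In the 131 reactions counted for this class the median correction is +2.8 kcal/mol, four in five from +1.4 kcal/mol to +4.1 kcal/mol; here it lies inside that range. A margin of 1.4 kcal/mol around the electronic barrier plus 2.8 kcal/mol took in at least four in five of these reactions: keep it for a further reaction. Here: 44.7 kcal/mol by the sum, 43.8 kcal/mol by the calculation: 0.9 kcal/mol apart, inside the margin.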